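`CC[C:8](=[CH2:9])[CH:2]=[O:5].C1C[CH:6]=[CH:3]O1>>CC[C:8]1=[CH:2][O:5][C@@H:6]2CCO[C@@H:3]2[CH2:9]1`

`Br[C:8](=[CH2:9])[CH:2]=[O:5].C1C[CH:6]=[CH:3]O1>>Br[C:8]1=[CH:2][O:5][C@@H:6]2CCO[C@@H:3]2[CH2:9]1`

One class holds both reactions shown: taken from left to right as drawn, either one is a hetero-Diels-Alder reaction of a heterodiene with an alkene.

One change between the two structures: the ethyl member carries an ethyl group on C8, the bromo member a bromine atom there. The rest of this note covers both members at once.

Left-hand side: two separate molecules. One is an unsaturated aldehyde, with the chain C9, C8, C2, O5, double bonds C9-C8 and C2-O5, and a single bond C8-C2. The other is a five-membered ring with one ring oxygen and a double bond C3-C6, where C3 is the carbon joined to that oxygen.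

Right-hand side: one molecule with two fused rings. Two bonds form, C9-C3 and O5-C6. They close a new six-membered ring of C8, C2, O5, C6, C3 and C9, and this ring shares the C3-C6 edge with the five-membered ring. C9-C8, C2-O5 and C3-C6 each drop to a single bond. C8-C2 rises to a double bond.

The changed group sits directly on C8 on both sides, and C8 is an atom whose bonds change: its double bond goes to C9 on the left-hand side and to C2 on the right-hand side. Of the two new bonds, C9-C3 starts at C9, next to C8; O5-C6 starts at O5, further off, with C2 between O5 and C8.

Reaction energies are ranked with their signs, the more negative being the lower, and not ranked at 1.0 kcal/mol or less apart; the structures of reactants and products were optimised once, in the gas phase, and both media use them; for both members the reaction energy is taken between the separate, relaxed molecules of the two sides, right-hand side less left-hand side; the reaction energies compared are electronic ones, from the single level B3LYP-D3(BJ)/def2-SVP.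

In the gas phase the ethyl member shows a reaction energy of -28.9 kcal/mol, the bromo member one of -32.1 kcal/mol; the bromo member's reaction energy is the lower of the two, by 3.2 kcal/mol.

The ethyl member's reaction energy in a conductor-like polarizable continuum model of acetonitrile amounts to -26.8 kcal/mol, the bromo member's to -29.4 kcal/mol: the bromo member is lower in reaction energy by 2.6 kcal/mol.

The difference, the bromo member's reaction energy less the ethyl member's, is itself a reaction energy: that of a formal exchange, the bromo member's reaction run forwards and the ethyl member's run backwards.

On going from the gas phase to the conductor-like model of acetonitrile the reaction energy of the ethyl member shifts by +2.1 kcal/mol, the one of the bromo member by +2.7 kcal/mol; the difference was -3.2 kcal/mol and becomes -2.6 kcal/mol: a change of 0.6 kcal/mol.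

The count for this class covers 112 pairs built from 141 reactions: the median shift of a reaction energy is 2.4 kcal/mol in size, the median change of a difference 0.6 kcal/mol; eight in ten differences change by 1.3 kcal/mol or less; a lower member is named in the gas phase in 76 pairs; in the conductor-like model of acetonitrile that member stays lower in 73, gives way in none, and the call is too close in 3; that count includes this pair.

Looking ahead to the next pair of this class, the difference in the gas phase is kept as the estimate in the conductor-like model of acetonitrile, with 1.3 kcal/mol either way covering eight cases out of ten; the lower member stays the lower in 73 of 76 pairs that can be ranked; one reaction energy alone shifts by 2.4 kcal/mol in the median, at least double the 0.6 kcal/mol of a difference; the 1.3 kcal/mol reflects how the differences scatter, not how accurate the continuum model is.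

The rule, applied to this pair, misses by 0.6 kcal/mol, within the 1.3 kcal/mol allowed; the ranking is the same both times: the bromo member lies lower in the gas phase and in the conductor-like model of acetonitrile.

How often such an estimate holds was counted on some computed cases of the class; for further cases it may hold less often.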